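The question: what does the azide `N#CC[N:6]=[N+:4]=[N-:1]` do with the alkyne `[CH:7]#[C:9]C1CC1`, and how high is the barrier of that step?

In the azide, a methylene carrying a cyano group sits on the end nitrogen N6. N6 is bonded to the middle atom N4, which bears the formal positive charge, and N4 is bonded to the terminal atom N1, which bears the formal negative charge. In the alkyne, a cyclopropyl group sits on C9, and C7 at the other end of the triple bond carries a single hydrogen. The reaction as drawn is `N#CC[N:6]=[N+:4]=[N-:1].C1CC1[C:9]#[CH:7]>>N#CC[n:6]1[n:4][n:1][c:9](C2CC2)[cH:7]1`.

Reading the two sides against each other, the three nitrogens and the two alkyne carbons close into a five-membered ring, a triazole. Around the ring, N6 is bonded to N4, N4 to N1, N1 to C9, C9 to C7 and C7 to N6. Two new bonds make this ring: N6-C7 forms at one end of the azide, and N1-C9 forms at the other. The cyanomethyl group therefore stays on N6, next to the ring carbon C7, which keeps its hydrogen. The cyclopropyl group stays on C9, next to N1. C7-C9, a triple bond in the alkyne, drops to a double bond in the ring as drawn. The cyano group and the three-membered ring come through unchanged, every atom of both partners ends up in the product, and the formal charges of the azide are gone from the drawn ring. All of this belongs to one step with one saddle point. What remains is the height of that saddle point, and how far it differs from one setting of the calculation to the next.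

No structure was relaxed in a solvent: each number there rests on single points at the gas-phase geometries and is set against the gas phase; energies are electronic, at B3LYP-D3(BJ)/def2-SVP, the barrier counted from the complex of the two partners; 0.5 kcal/mol or less counts as about the same. For this saddle point the calculation gives a barrier of 18.5 kcal/mol in the gas phase. The conductor-like model raises the barrier by 0.6 kcal/mol in acetonitrile and raises it by 0.4 kcal/mol in toluene: the second counts as about the same as in the gas phase. SMD raises the barrier by 0.2 kcal/mol in acetonitrile and lowers it by 0.2 kcal/mol in toluene: both count as about the same as in the gas phase. The two continuum models part most for toluene: SMD gives a barrier 0.6 kcal/mol lower than the conductor-like model. The charges are IAO charges. The labelled atoms are the three azide nitrogens N6, N4 and N1 and the two alkyne carbons C7 and C9; at them N6-C7 and N1-C9 form, C7-C9 drops to a double bond, and N4-N1 becomes a bond of the new ring. At the transition state the labelled atoms bear 0.27 e less charge, signs aside, than at the reactant end of the path. Of every 100 steps computed alike whose labelled atoms bear over 0.10 e less charge, signs aside, at the transition state, acetonitrile in the conductor-like model lowers the barrier in 31, leaves it about the same in 38 and raises it in 31: this step is one of the 31 with the higher barrier; in SMD acetonitrile leaves this step's barrier about the same.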